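A forecaster working blind had the structures and the list of changing bonds, and none of the numbers of the calculation. The reaction as drawn is `C[C@](Oc1ccccc1)([N@H+:6](Cc1ccc(Cl)c(Cl)c1)[C@H]1CCCC[C@H]1NC(=O)Nc1ccc(F)cc1)[O-:1].c1cc[c:8]([nH:7]c1)=[O:10]>>[OH:1][C@@]([N:6](Cc1ccc(c(Cl)c1)Cl)[C@@H]1[C@@H](CCCC1)NC(=O)Nc1ccc(cc1)F)(C)Oc1ccccc1.c1cc[n:7][c:8](c1)[OH:10]`. On the left, one tetrahedral carbon bears a methyl group, a phenoxy group, the anionic oxygen O1 and the cationic nitrogen N6. That nitrogen carries H6, a dichlorobenzyl group and a cyclohexane ring, and the neighbouring ring carbon bears a urea group with a fluorophenyl end. In the pyridone, H7 sits on the ring nitrogen N7, and O10 is double-bonded to C8. On the right, the former H7 sits on O1, N6 is a neutral amine nitrogen, the former H6 sits on O10, and the ring is a hydroxypyridine. O1-H7 and H6-O10 form, and N6-H6 and N7-H7 break. The change drawn is a proton relay via 2-pyridone which converts a zwitterionic tetrahedral adduct into the neutral form.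

The forecaster pictured the pyridone as a shuttle for both protons. It argued that adjacent charges should be very poorly stabilised in the gas phase. It reasoned that the alkoxide oxygen O1 was an extremely strong base. The forecaster assumed that the two oxygens on the central carbon and the chlorines of the benzyl group made N6 unusually acidic. Neutralising the charges should release a lot of energy even after paying for the hydroxypyridine tautomer, which the forecaster mistook for the less favoured one, though in the gas phase it is slightly more stable than the pyridone. The forecaster thought the relay should need little movement of heavy atoms. It concluded that the barrier should be low and early. It reasoned that the alkoxide was so basic that H7 should move to O1 first. The ring should then pull H6 from N6 through O10. The O1-H7 bond should be almost formed at the transition state, only slightly longer than a normal hydroxyl bond. H6 should be in flight there, with O10 well short of a full bond to it.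

The origin of the energies and structures is OrbMol v2, which is a neural network potential. Counting starts at the reactant-side minimum, in gas-phase electronic energy; at the reactant end the molecules form a single complex. For the relay, the calculation returns a 6.8 kcal/mol barrier. The blind guess of 3.0 kcal/mol for the barrier proved 3.8 kcal/mol too low. The start is one located arrangement of the partners, in one conformer, which need not be the lowest.

The geometry comes next, beginning with the bonds that break, which show N6-H6 measuring 1.05 Å at the path's start and N7-H7 at 1.04 Å in the path's first minimum. N7-H7 at the transition state, 1.48 Å, is longer than N6-H6, 1.17 Å. GFN2-xTB supplied the Wiberg bond orders. The same two bonds have a bond order of 0.57 for N6-H6 in the transition structure and a bond order of 0.22 for N7-H7. O10-C8, drawn as a double bond in the pyridone, has a bond order of 1.33 for O10-C8.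

The bond at O1 has a bond order of 0.63 for O1-H7. Two lengths describe it, O1-H7 at 1.00 Å in the path's last minimum and O1-H7 at 1.07 Å in the transition structure. The forecast of 1.07 Å for O1-H7 was right to the printed digit. The bond at O10 has a bond order of 0.30 for H6-O10. Its two lengths are H6-O10 at 0.99 Å in the path's last minimum and H6-O10 at 1.36 Å at the saddle. The guess of 1.35 Å for H6-O10 lay 0.01 Å too short. The potential imitates ωB97M-V with def2-TZVPD. The energy of the saddle point was lowered by three tenths of a kcal/mol, a correction fitted to DFT on like steps. Zero-point energy is left out of the electronic energies, and a hydrogen moves in this step. Not drawn is a hydrogen bond at all three points, from a hydrogen on nitrogen of the substrate to O1.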